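At the reactant end of the path, no bond has started to change, and all the atoms still belong to one neutral molecule. The reaction as drawn, with labels on the reacting atoms, is `COC(OC)c1cccc(-[c:1]2[n:5][s:6][c:7](=O)[o:4]2)c1>>COC(OC)c1cccc([C:1]#[N+:5][S-:6])c1.O=[C:7]=[O:4]`. As drawn, from left to right, this step is a loss of carbon dioxide from a 1,3,4-oxathiazol-2-one to a nitrile sulfide.

The reactant has two rings joined by a single bond. The heterocycle has five ring atoms, which read in order around the ring as C1, N5, S6, C7 and O4. C1 is bonded to N5 and O4 within the ring, and its third bond goes out to the benzene ring. This aryl group is the one substituent on C1. C7 stands between S6 and O4 and carries a carbonyl oxygen outside the ring. N5, S6 and O4 bear no substituent. Both ring positions of the benzene ring next to the carbon bonded to C1 carry hydrogen. A dimethoxymethyl group, a carbon with one hydrogen and two methoxy groups, stands meta to that carbon. It sits on none of the reacting atoms.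

Two bonds of the heterocycle break: C1-O4 and S6-C7. They share no atom. On one side of the ring, C7 and O4 lie between them. On the other side, C1, N5 and S6 lie between them, so breaking both bonds divides the ring into two parts. One part holds C7, O4 and the carbonyl oxygen. C7-O4 rises to a double bond, and C7 then has a double bond to each of its two oxygens: this part leaves as carbon dioxide. The other part holds C1, N5 and S6 and keeps the aryl group on C1. C1-N5 rises to a triple bond. The nitrogen-sulfur bond stays in place, and S6 becomes the terminal atom of the chain. As drawn, N5 bears a formal positive charge and S6 a formal negative charge, and the nitrile sulfide is neutral overall. No bond forms between atoms that were apart in the reactant. The dimethoxymethyl group passes through the step with its bonds unchanged.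

A bond's progress is the share made of its change in Wiberg bond order from end to end of the path; the energies, electronic, in the gas phase, at B3LYP-D3(BJ)/def2-SVP, count from the minimum at the reactant end of the path. The step has a barrier of 33.4 kcal/mol and a reaction energy of +8.3 kcal/mol. The saddle point has C1-O4 at 2.05 Å (bond order 0.27) and S6-C7 at 2.19 Å (bond order 0.53). 62%: so far, on the mean, the two breaking bonds have come at the saddle point; over 44 steps of the class, computed alike, the median is 62%, and the middle eight tenths run from 61% to 63%: this step lies at that median. Cut in two at their median reaction energy, +8.6 kcal/mol, these steps stand so: the less uphill half has its saddle points at a median of 62%, the other half at 62%: within a point of each other: in this class the two halves do not part; this step is of the less uphill half. Its class beside two others computed alike, in the order of their median reaction energies; each gives that median and the median of how far the bonds have come at the saddle points: 118 steps of the kind a 1,3-dipolar cycloaddition of a nitrile oxide to an alkyne: -76.2 kcal/mol, 18%; 657 steps of the kind a 1,3-dipolar cycloaddition of a diazo compound to an alkene: -23.3 kcal/mol, 34%; this step's own class, 44 steps: +8.6 kcal/mol, 62%. In 100 of every 100 steps of this step's class the bond that stands in C1-O4's place is further along at the saddle point than the one in S6-C7's, in 0 the other way round; in 0 the two are level or no call can be made; in this step C1-O4 is the further along. Eight of ten or more of the steps of this step's class keep within one point of its median; allow for as much on a next step of the class. On the same geometries the more reliable ωB97M-V/def2-TZVP gives this step a barrier of 41.0 kcal/mol. ωB97M-V/def2-TZVP also gives this step a reaction energy of +17.1 kcal/mol, though it may overshoot there. At ωB97M-V/def2-TZVP the median reaction energy for this step's class would be about +18 kcal/mol in place of +8.6 kcal/mol. At ωB97M-V/def2-TZVP the median reaction energy for the 1,3-dipolar cycloaddition of a diazo compound to an alkene would be about -31 kcal/mol in place of -23.3 kcal/mol.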